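What is the barrier of the step `Br[C:9]([CH:6]=[CH2:8])=[CH2:7].CCC/[CH:1]=[N:4]/C>>CCC[C@H:1]1[CH2:8][CH:6]=[C:9](Br)[CH2:7][N:4]1C`, and which of its several numbers does that word name? The bromine sits on C9, the inner diene carbon next to the methylene end C7, and C6 beside it carries the methylene end C8. In the partner, C1 bears a propyl group and shares a double bond with N4, which bears a methyl group.

The step drawn here, read from left to right, is a hetero-Diels-Alder reaction of a diene with a heterodienophile.

Two bonds form, C8-C1 and C7-N4, and they close the ring of six atoms in the product `CCC[C@H:1]1[CH2:8][CH:6]=[C:9](Br)[CH2:7][N:4]1C`. C1-N4 drops to a single bond, C8-C6 and C9-C7 drop to single bonds, and C6-C9 rises to a double bond.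

The forecaster reasoned that only alkyl groups stood on the imine, with no activation. It reasoned that the frontier orbital match with the diene was mediocre. The forecaster judged the bromine on C9 a mild influence and no strong activator. It expected a barrier above that of an activated carbon-only case. The forecaster reasoned that two pi bonds went and two sigma bonds came. It thought the carbon-nitrogen part of that trade less favourable than the all-carbon case. The step was expected to run clearly downhill.

Unless the sentence names something else, read every energy as electronic energy at ωB97M-V/def2-TZVP on geometries from B3LYP-D3(BJ)/def2-SVP in the gas phase and every barrier as measured from the separated molecules. The calculation locates an exo transition state, with the reacting atoms in a ring of six atoms. That saddle point stands at a barrier of 23.0 kcal/mol above the separated molecules, in electronic energy at ωB97M-V/def2-TZVP//B3LYP-D3(BJ)/def2-SVP in the gas phase. The blind forecast of 30.0 kcal/mol for the barrier in electronic energy above the separated molecules at ωB97M-V/def2-TZVP//B3LYP-D3(BJ)/def2-SVP in the gas phase came out 7.0 kcal/mol too high.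

The same saddle point carries other numbers. Zero-point energy is the vibrational energy that a molecule keeps even in its lowest state. With this term included, the step shows a barrier of 24.8 kcal/mol above the separated molecules, in electronic energy with zero-point energy at ωB97M-V/def2-TZVP//B3LYP-D3(BJ)/def2-SVP in the gas phase. Next in the sequence stands a barrier of 24.3 kcal/mol above the separated molecules, in enthalpy at ωB97M-V/def2-TZVP//B3LYP-D3(BJ)/def2-SVP in the gas phase. Passing on again, the step shows a barrier of 37.8 kcal/mol above the separated molecules, in free energy (harmonic, 1 atm) at ωB97M-V/def2-TZVP//B3LYP-D3(BJ)/def2-SVP in the gas phase. Changing the treatment of the low modes leaves a barrier of 38.6 kcal/mol above the separated molecules, in free energy (low modes after Grimme, 1 atm) at ωB97M-V/def2-TZVP//B3LYP-D3(BJ)/def2-SVP in the gas phase. The change of standard state, back on the harmonic treatment, yields a barrier of 35.9 kcal/mol above the separated molecules, in free energy (harmonic, 1 M) at ωB97M-V/def2-TZVP//B3LYP-D3(BJ)/def2-SVP in the gas phase. With the low modes after Grimme, that standard state yields a barrier of 36.7 kcal/mol above the separated molecules, in free energy (low modes after Grimme, 1 M) at ωB97M-V/def2-TZVP//B3LYP-D3(BJ)/def2-SVP in the gas phase.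

The remaining question is where the step leads. The path ends with a reaction energy that comes to -33.1 kcal/mol between the minima at the two ends of the path, in electronic energy at ωB97M-V/def2-TZVP//B3LYP-D3(BJ)/def2-SVP in the gas phase. The geometry method has a reaction energy that comes to -33.0 kcal/mol between the minima at the two ends of the path, in electronic energy at B3LYP-D3(BJ)/def2-SVP in the gas phase. The relaxed partners and product have a reaction energy that comes to -34.6 kcal/mol between the separate, relaxed molecules of the two sides, in electronic energy at ωB97M-V/def2-TZVP//B3LYP-D3(BJ)/def2-SVP in the gas phase. The blind forecast of -29.0 kcal/mol for the reaction energy in electronic energy between the separate, relaxed molecules of the two sides at ωB97M-V/def2-TZVP//B3LYP-D3(BJ)/def2-SVP in the gas phase came out 5.6 kcal/mol too high.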